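`C/[C:5](=[CH:7]/[C:3](C(F)(F)F)=[O:8])[O:6][CH:2]=O`

A: Start with what is drawn. C3 carries the trifluoromethyl group and is double-bonded to O8. C5 carries a methyl group and is single-bonded to O6. C7, with its one hydrogen, links C3 and C5 and is double-bonded to C5. O6 bears the formyl group through that group's carbon, C2.

B: Write out both sides of the step.

A: The step is `C/[C:5](=[CH:7]/[C:3](C(F)(F)F)=[O:8])[O:6][CH:2]=O>>C[C:5](/[CH:7]=[C:3](/C(F)(F)F)[O:8][CH:2]=O)=[O:6]`.

B: Both sides carry the same atoms, so nothing enters or leaves. What kind of step is it?

A: The step drawn here, read from left to right, is a 1,5-shift of an acyl group between the two oxygens of an enol ester of a 1,3-dicarbonyl compound.

B: Which bonds does it touch?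

A: O8-C2 forms and O6-C2 breaks. Along the chain, C5-O6 rises to a double bond and C3-C7 rises to a double bond. O8-C3 drops to a single bond, and so does C7-C5. The methyl group stays on C5, the trifluoromethyl group stays on C3, and C2 keeps its hydrogen and its own double-bonded oxygen.

B: So on the right C5 is the ketone carbon, and C3 holds O8 by a single bond. What would someone looking only at these structures make of the way the bonds change?

A: The forecaster reasoned that O8 would attack C2 and make that carbon pseudo-tetrahedral. It reasoned that O6-C2 would break as this arrangement collapsed. The forecaster expected O8-C2 to change ahead of O6-C2. It expected two recognizable phases along the path, addition and then expulsion. It expected the transition state to be central.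

B: And what would set the height of the barrier?

A: The forecaster reasoned that the trifluoromethyl group would make O8 a weaker nucleophile and raise the barrier. It thought that the formyl carbon would accept the incoming oxygen readily because that carbon lacks a substituent. It expected the barrier to come from the balance of these effects.

B: Now the calculation. On what terms do we take its numbers?

A: For everything that comes next, the level is B3LYP-D3(BJ)/def2-SVP in the gas phase and the energies are given in electronic energy, unless something else is named; a barrier is counted from the minimum at the reactant end of the path. For the bonds, by bond order is meant the Wiberg bond order in the IAO basis.

B: Which distances are worth watching along the path?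

A: The two that meet at C2, O8-C2 and O6-C2. In the calculation, at 26% of the stretch of the path in which the bonds change the electronic energy at B3LYP-D3(BJ)/def2-SVP in the gas phase is 6.1 kcal/mol above the minimum at the reactant end of the path, with O8-C2 at 2.09 Å (bond order 0.16), O6-C2 at 1.45 Å (0.84).

B: Where does the transition state lie?

A: The transition state comes at 51% of the stretch of the path in which the bonds change. On its position, the blind forecast that the transition state would be central holds: judged by how far the bond changes have come, the transition state is central.

B: And how far along the stretch does each of the two bonds at C2 change?

A: O8-C2 is half changed at 52% of the stretch of the path in which the bonds change. O6-C2 is half changed at 50% of that stretch. Concerning the sequence, the blind forecast that O8-C2 would change before O6-C2 along the path stays open: the calculation does not settle it.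

B: What of the shape of the whole path?

A: The forecast that the path would run in two stages does not hold: along the path the bonds change in one stage.

B: How high is the saddle point?

A: This saddle carries a barrier of 12.4 kcal/mol in electronic energy above the minimum at the reactant end of the path at B3LYP-D3(BJ)/def2-SVP in the gas phase. Beside it stands a barrier of 14.3 kcal/mol in electronic energy above the minimum at the reactant end of the path at ωB97M-V/def2-TZVP//B3LYP-D3(BJ)/def2-SVP in the gas phase. For the height, the blind forecast of 25.0 kcal/mol for the barrier in electronic energy above the minimum at the reactant end of the path at B3LYP-D3(BJ)/def2-SVP in the gas phase was 12.6 kcal/mol too high.

B: What is there to see at the far edge of the stretch in which the bonds change?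

A: The same two bonds at C2 once more. At 100% of the stretch of the path in which the bonds change the electronic energy at B3LYP-D3(BJ)/def2-SVP in the gas phase is 2.5 kcal/mol above the minimum at the reactant end of the path, with O8-C2 at 1.40 Å (bond order 0.92), O6-C2 at 2.41 Å (0.06).

B: Is that where the path stops, and how do its two ends compare?

A: Past that, the point at 100% of that stretch is not the path's end: its energy stands 2.1 kcal/mol above the minimum at the product end of the path. The calculation gives a reaction energy of 0.4 kcal/mol in electronic energy between the minima at the two ends of the path at B3LYP-D3(BJ)/def2-SVP in the gas phase.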